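Which bonds have to be made and broken in `COC(=O)[C:1](C#N)=[N+:4]=[N-:8].O=[N+]([O-])[CH:9]=[CH2:5]>>COC(=O)[C@:1]1(C#N)[N:4]=[N:8][C@H:9]([N+](=O)[O-])[CH2:5]1`, and what barrier does this step have?

C1-C5 and N8-C9 are the two bonds to be made, and no bond has to break outright. C1-N4 drops to a single bond, and C5-C9 drops to a single bond. The step drawn here, read from left to right, is a 1,3-dipolar cycloaddition of a diazo compound to an alkene.

Take the diazo compound from its carbon end. C1 carries a methyl ester group, a cyano group and a double bond to N4, and it bears no hydrogen. N4 has a formal positive charge and is doubly bonded to the terminal atom N8, which has a formal negative charge. The alkene is nitroethene. C9 carries the nitro group and one hydrogen, and C5 is the methylene end with two hydrogens. The pairing of the ends is fixed by the drawing: the diazo carbon C1 meets the methylene end C5, and the terminal nitrogen N8 meets the nitro-bearing carbon C9. N4 and N8 are drawn doubly bonded on both sides of the arrow, and the nitro group is drawn the same way on both sides.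

The product has a new five-membered ring of C1, C5, C9, N8 and N4, and the formal charges of the diazo unit are gone. C1 now holds the ester group, the cyano group, N4 and C5. C9 holds the nitro group, one hydrogen, N8 and C5. Both C1 and C9 are stereocentres, drawn with a defined configuration.

The geometries come from B3LYP-D3(BJ)/def2-SVP; the barriers, electronic energies in the gas phase, count from the separated molecules. 11.8 kcal/mol at B3LYP-D3(BJ)/def2-SVP, 17.3 kcal/mol at ωB97M-V/def2-TZVP: this step's barrier moves by +5.5 kcal/mol between the two. The 633 steps of its class computed alike show +4.0 kcal/mol in the median for that change, eight of ten between +3.2 kcal/mol and +5.8 kcal/mol: this step lies inside that span. In eight of ten or more of these steps the class's median, added to the barrier at B3LYP-D3(BJ)/def2-SVP, gave the barrier at ωB97M-V/def2-TZVP to within 1.8 kcal/mol: on a next step of the class computed alike allow for that much. Tried on this step: 15.8 kcal/mol expected, 17.3 kcal/mol found at ωB97M-V/def2-TZVP: off by 1.5 kcal/mol, inside the allowance.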